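I begin at the reactant end of the path, where every bond stands as drawn on the left. Here is the step: `FC(F)[CH2:7][OH:3].N#Cc1cccc(C[CH:5]=[O:2])c1>>FC(F)[CH:7]=[O:3].N#Cc1cccc(C[CH2:5][OH:2])c1`. The step drawn here, read from left to right, is an uncatalysed transfer of two hydrogens from an alcohol to a carbonyl group.

I take the left side first: `FC(F)[CH2:7][OH:3]`. C7 carries O3 and H7, and O3 carries H3. C7 is also joined to a carbon with two fluorines. The second molecule is `N#Cc1cccc(C[CH:5]=[O:2])c1`. Its benzene ring has a cyano group, and a methylene link joins the ring to C5. C5 is double-bonded to O2 and carries one hydrogen of its own.

Now I count what must change. H7 has to leave C7 and land on C5. H3 has to leave O3 and land on O2. So H7-C5 and H3-O2 form, and H7-C7 and O3-H3 break. That makes two bonds forming and two breaking. C7-O3 rises to a double bond. C5-O2 drops to a single bond. Both hydrogens pass from one molecule to the other, and I keep my eye on them.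

Several things are open. I take them one at a time, and I fix my terms now: unless the sentence names something else, read every energy as electronic energy at B3LYP-D3(BJ)/def2-SVP in the gas phase and every barrier as measured from the complex of the two partners. As for the bonds, by bond order is meant the Wiberg bond order in the IAO basis, by charge the IAO charge.

Where does the transition state lie? The transition state lies at 45% of the stretch of the path in which the bonds change. I stop there and read all four bonds around H7 and H3. 45% of the way along the stretch of the path in which the bonds change, the electronic energy at B3LYP-D3(BJ)/def2-SVP in the gas phase lies 32.7 kcal/mol above the complex of the two partners; H7-C5 measures 1.36 Å (bond order 0.45), H3-O2 measures 1.14 Å (0.50), H7-C7 measures 1.35 Å (0.47), O3-H3 measures 1.25 Å (0.37).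

How high is that climb? In the calculation it comes out as a barrier of 32.7 kcal/mol above the complex of the two partners, in electronic energy at B3LYP-D3(BJ)/def2-SVP in the gas phase. Beside it stands a barrier of 38.6 kcal/mol above the complex of the two partners, in electronic energy at ωB97M-V/def2-TZVP//B3LYP-D3(BJ)/def2-SVP in the gas phase.

How far along are the four bonds at this saddle point? At the transition state the four forming and breaking bonds stand, on average, at 53% of their change in bond order; under 40% counts as early and over 60% as late, so it is central; the per cent of the stretch measures something else, the place on the way.

Do H7-C5 and H3-O2 change together or one after the other? Along the path H3-O2 and H7-C5 change together. And how do the two bonds at H7 stand at the transition state? H7-C7 and H7-C5 are about equally far along at the transition state. And the two bonds at H3? H3-O2 and O3-H3 are about equally far along at the transition state. For the step as a whole, the path runs in one stage.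

I go on along the path and read H7-C7 and O3-H3 again. 100% of the way along the stretch of the path in which the bonds change, the electronic energy at B3LYP-D3(BJ)/def2-SVP in the gas phase lies 16.3 kcal/mol above the complex of the two partners; H7-C5 measures 1.11 Å (bond order 0.90), H3-O2 measures 0.97 Å (0.79), H7-C7 measures 1.99 Å (0.05), O3-H3 measures 1.73 Å (0.08). At 100% of that stretch the path is not yet at its end: the energy there lies 5.2 kcal/mol above the minimum at the product end of the path. The calculation gives a reaction energy of 11.1 kcal/mol between the minima at the two ends of the path, in electronic energy at B3LYP-D3(BJ)/def2-SVP in the gas phase.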